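The step as drawn is `C=[CH:7][CH:3]([OH:8])[NH:2][C:6](O)=[O:1]>>C=[CH:7][C:6](O)([OH:1])[NH:2][CH:3]=[O:8]`. A carbon-carbon bond forms, a hydrogen-oxygen bond forms, a carbon-carbon bond breaks, a hydrogen-oxygen bond breaks, a carbon-oxygen single bond becomes a double bond and a carbon-oxygen double bond becomes a single bond: this step and the other members of its class, steps that start from one molecule, taken from two public data sets and computed anew, share this pattern of bonds. Membership goes by the changing bonds and by which of them share an atom, not by what else the molecule bears; the largest member has 10 non-hydrogen atoms.

Start with the groups on the reacting atoms. C3 carries four things: a hydrogen, a hydroxyl group made up of O8 and H8, the vinyl group through its inner carbon C7, and the nitrogen N2. C7 itself bears a hydrogen and a double bond to the methylene end of the vinyl group. N2 bears one hydrogen and links C3 to C6. C6 is the carbon of a carbamic acid group: it has a double bond to O1, another hydroxyl group, which carries no label, and its bond to N2. The reactant is an open chain.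

Two carbons flank N2, and the vinyl group changes from one to the other: C3-C7 breaks and C6-C7 forms. O8-H8 breaks and O1-H8 forms. C3-O8 rises to a double bond, and C6-O1 drops to a single bond. At the saddle point six of the seven named atoms form a ring, and the other labelled atom lies outside it. In the product, C6 bears the vinyl group, two hydroxyl groups and N2, and C3 is a formyl carbon with its hydrogen, a double bond to O8 and N2.

One level throughout, B3LYP-D3(BJ)/def2-SVP, gas phase, geometries and harmonic frequencies included; in this class one molecule passes through the saddle point; each barrier is taken from the minimum at the reactant end of the path. To the electronic barrier is added the change in zero-point energy, the energy that a molecule's vibrations keep even at absolute zero. This step's barrier: 79.8 kcal/mol in electronic energy, 76.7 kcal/mol with zero-point energy; the correction is -3.1 kcal/mol. 162 steps counted for the class: a median correction of -3.3 kcal/mol, four in five between -4.6 kcal/mol and -2.2 kcal/mol; this step's correction lies inside that range. An estimate for a further step of the class: its electronic barrier with 3.3 kcal/mol taken off, give or take 1.3 kcal/mol; at least four counted steps in five bear that out. Checked on this step itself: 76.5 kcal/mol from the rule, 76.7 kcal/mol from the calculation, a distance of 0.2 kcal/mol, inside the margin.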